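`COc1ccccc1[CH:3]=[CH2:1].C[C:6](=[O:2])[O:9][OH:8]`

Three bonds have to form in this step, C1-O8, C3-O8 and H8-O2, and two have to break, O8-H8 and O8-O9: `COc1ccccc1[CH:3]=[CH2:1].C[C:6](=[O:2])[O:9][OH:8]>>COc1ccccc1[C@@H:3]1[CH2:1][O:8]1.C[C:6]([OH:2])=[O:9]`. As drawn, from left to right, this step is an epoxidation of an alkene by a peracid (the Prilezhaev reaction).

On the left stands a vinyl group on a benzene ring, with a methoxy group on the neighbouring ring carbon. C3 is the alkene carbon joined to the ring, and C1 is the methylene end. The second partner is the peracid: a methyl group on C6, the carbonyl oxygen O2 on C6, then O9, then O8, with H8 on O8. So O8 has to leave O9, take up both C1 and C3, and hand H8 over to O2. On the right, the two alkene carbons and one oxygen make up a three-membered ring. C3 keeps its bond to the benzene ring, so the new ring carries the aryl group on that carbon. C1-C3 drops to a single bond. O9-C6 rises to a double bond and C6-O2 drops to a single bond, and the peracid has become the acid on the right. O8 stands in four of the five bonds named at the top.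

To see how this runs, I walk the path from the left-hand side to the right-hand side and stop at the places that answer something. The level is B3LYP-D3(BJ)/def2-SVP in the gas phase, the energies are given in electronic energy and a barrier is counted from the complex of the two partners, unless something else is named. The bond orders are of Wiberg's kind, in the IAO basis.

O8 and H8 are the atoms to look at, and once 2% of the stretch of the path in which the bonds change lies behind, the electronic energy at B3LYP-D3(BJ)/def2-SVP in the gas phase has come to 9.0 kcal/mol above the complex of the two partners; C1-O8 measures 2.42 Å (bond order 0.05), C3-O8 measures 2.67 Å (0.03), H8-O2 measures 1.82 Å (0.08), O8-H8 measures 0.99 Å (0.76), O8-O9 measures 1.45 Å (0.93).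

Where does the transition state lie? 32% of the stretch of the path in which the bonds change lies before the transition state. How high is the climb to it? The climb comes out as a barrier of 19.0 kcal/mol at B3LYP-D3(BJ)/def2-SVP in the gas phase, in electronic energy, above the complex of the two partners. Beside it stands a barrier of 28.1 kcal/mol at ωB97M-V/def2-TZVP//B3LYP-D3(BJ)/def2-SVP in the gas phase, in electronic energy, above the complex of the two partners.

How far have the bonds got at that saddle point? At the transition state the several forming and breaking bonds stand, on average, at 26% of their change in bond order; under 40% counts as early and over 60% as late, so it is early; the per cent of the stretch measures something else, the place on the way. Which of the two new bonds to O8 has come further there? C1-O8 is further along than C3-O8 at the transition state. And how does O8-O9 stand against the bond that H8 makes to O2? At the transition state, H8-O2 is less advanced than O8-O9.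

Do the bonds change together or one after the other? Along the path C1-O8 changes before C3-O8, and along the path H8-O2 lags behind O8-O9. Along the path H8-O2 and O8-H8 change together. The path runs in two stages through a single transition state, with no minimum between them.

How are C1-O8, C3-O8 and O8-O9 placed along the stretch? O8-O9 has made half of its change by 33% of the stretch of the path in which the bonds change; C1-O8 has made half of its change by 36% of that stretch; C3-O8 has made half of its change by 80% of that stretch. For the transfer of H8, H8-O2 has made half of its change by 85% of that stretch, and O8-H8 has made half of its change by 86% of that stretch.

Look again at O8 and H8: once 100% of the stretch of the path in which the bonds change lies behind, the electronic energy at B3LYP-D3(BJ)/def2-SVP in the gas phase has come to 26.7 kcal/mol below the complex of the two partners; C1-O8 measures 1.40 Å (bond order 0.97), C3-O8 measures 1.74 Å (0.73), H8-O2 measures 1.01 Å (0.69), O8-H8 measures 1.61 Å (0.15), O8-O9 measures 2.51 Å (0.01). From the point at 100% of that stretch the energy has 22.0 kcal/mol yet to fall to the minimum at the product end of the path. The whole step has a reaction energy of -48.7 kcal/mol at B3LYP-D3(BJ)/def2-SVP in the gas phase, in electronic energy, between the minima at the two ends of the path.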